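The reaction as drawn, `CC(=O)N[C@H]1C[C@@H:2]2[CH:7]=[N:5][C@H:4]1[N:6]=[N:8]2>>CC(=O)N[C@H]1C[CH:2]=[CH:7][N:5]=[CH:4]1.[N:8]#[N:6]`, starts from a bicyclic reactant in which bridgehead C4 has the ring carbon bearing the acetamide group as a neighbour, while bridgehead C2 has a methylene carbon. As drawn, from left to right, this step is a retro-Diels-Alder loss of dinitrogen from the bicyclic adduct of an azine and an alkene. Each bridgehead carries one hydrogen. Three bridges of two atoms each join C2 and C4: the azo unit N6 and N8, the imine unit C7 and N5, and the saturated pair of the methylene carbon and the acetamide-bearing carbon. C2 is bonded to N8 and C7, and C4 is bonded to N6 and N5, which gives C4 two nitrogen neighbours and C2 one. C2-N8 breaks and N6-C4 breaks, so N6 and N8 leave as dinitrogen, `[N:8]#[N:6]`, with a triple bond N8-N6. In the six-membered ring of the product, `CC(=O)N[C@@H]1[CH:4]=[N:5][CH:7]=[CH:2]C1`, C2-C7 rises to a double bond, C4-N5 rises to a double bond and N5-C7 drops to a single bond. C2 and C4 each now bear one hydrogen and three-coordinate carbon. Geometries from B3LYP-D3(BJ)/def2-SVP; on them electronic energies in the gas phase, barriers from the reactant at its lowest located minimum. At M06-2X/def2-TZVP this step's barrier is 9.6 kcal/mol, at ωB97M-V/def2-TZVP 10.9 kcal/mol: a move by +1.3 kcal/mol. For that change the class's median is +1.3 kcal/mol over 376 steps computed alike; eight of ten lie between +1.2 kcal/mol and +1.5 kcal/mol; this step lies inside that span. For a next step computed alike expect the barrier at ωB97M-V/def2-TZVP within 0.2 kcal/mol of its barrier at M06-2X/def2-TZVP plus the class's median: in the class itself that held for eight of ten or more of the steps. With nothing added this step's barriers at M06-2X/def2-TZVP and at ωB97M-V/def2-TZVP lie 1.3 kcal/mol apart; the class's median added gives a sum of 10.9 kcal/mol, 0.0 kcal/mol away: within the allowance. This step is itself among the 376 steps counted.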